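On seeing `[CH2:5]=[C:9](N)[C:2](=O)[CH:3](C)C` beside `C[CH:3](C)[CH2:5][C:9](N)=[C:2]=O`, the forecaster thought of an alkyl group that wanders across a chain of three carbon atoms. The drawn structures allow that description. In the reactant the isopropyl carbon C3 is bonded to the carbonyl carbon C2. C2 is joined to C9, which bears the amino group, and C9 is joined to the methylene carbon C5. In the product C3 is bonded to C5, the C9-C5 double bond has become a single bond, and C2 keeps its oxygen and is drawn with a double bond to C9. The bond C3-C2 breaks and the bond C3-C5 forms. With C9 between the two ends, the reacting atoms make a ring of four atoms at the transition state.

The forecaster reasoned that a migration of this kind would be difficult in itself, with C3 bound only weakly to both ends of the chain at the saddle point. It reasoned further that a secondary carbon should migrate more readily than a methyl group would, and that the amino group on C9 should give some help to the chain left behind. Its barrier was expected to lie in the range that the forecaster thought typical of such alkyl shifts. The forecaster judged the product to be the less stable end of the path, and it reasoned that the transition state should therefore look like the product. Both changing bonds were expected to be long and partial, with the forming bond expected to be somewhat the shorter of the two.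

The geometry comes before any energy. In the optimised structures the bond that is given up starts with C3-C2 at 1.53 Å at the reactant end of the path, and the bond that replaces it ends with C3-C5 at 1.54 Å at the product end of the path. Between these two ordinary single bonds lies the saddle point, where the calculation finds C3-C5 at 2.23 Å at the transition state. For this new bond, the forecast of 2.15 Å for C3-C5 is 0.08 Å shorter than the calculated value and counts as a hit. The optimised saddle point also has C3-C2 at 2.21 Å. The forecast of 2.20 Å for C3-C2 is 0.01 Å shorter than the calculated value and counts as a hit.

Lengths say where the atoms are; how much bonding remains between them is a separate question. A word on definitions: the bond orders are of Wiberg's kind, in the IAO basis and the charges are IAO charges, at B3LYP-D3(BJ)/def2-SVP. The migrating carbon keeps a bond order of 0.37 for C3-C2 at the transition state and has acquired a bond order of 0.42 for C3-C5. The chain across which it moves shows a bond order of 1.34 for C2-C9 and a bond order of 1.29 for C9-C5. Expressed as progress, C3-C5 has covered 42% of the way to its product bond order, while C3-C2 has covered 62% of the way to its product bond order. As an average, the two forming and breaking bonds have made 52% of their change in bond order on average, and along the path the bonds change in one stage. On the position of the saddle point along the path, the blind forecast that the transition state would be late does not hold: the transition state is central.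

The charges add a further description of the same structure. The migrating carbon goes from C3 with a charge of -0.12 e at the reactant end of the path to C3 with a charge of -0.15 e at the transition state. The carbon it leaves goes from C2 with a charge of 0.36 e at the reactant end of the path to C2 with a charge of 0.29 e at the transition state, and the carbon it approaches from C5 with a charge of -0.38 e at the reactant end of the path to C5 with a charge of -0.21 e at the transition state.

What remains is the energy, and it needs a convention: unless something else is named, an energy here is an electronic energy at M06-2X/def2-TZVP on geometries from B3LYP-D3(BJ)/def2-SVP in the gas phase, and a barrier is counted from the minimum at the reactant end of the path. Between reactant and product the calculation gives a reaction energy of 18.2 kcal/mol in electronic energy between the minima at the two ends of the path at M06-2X/def2-TZVP//B3LYP-D3(BJ)/def2-SVP in the gas phase. The height of the saddle point was evaluated with three functionals on one set of geometries. The functional used for the geometries itself yields a barrier of 89.5 kcal/mol in electronic energy above the minimum at the reactant end of the path at B3LYP-D3(BJ)/def2-SVP in the gas phase. A second functional returns a barrier of 94.4 kcal/mol in electronic energy above the minimum at the reactant end of the path at ωB97M-V/def2-TZVP//B3LYP-D3(BJ)/def2-SVP in the gas phase. The third, the reference of this discussion, leads to a barrier of 95.0 kcal/mol in electronic energy above the minimum at the reactant end of the path at M06-2X/def2-TZVP//B3LYP-D3(BJ)/def2-SVP in the gas phase. Against this figure, the blind forecast of 52.0 kcal/mol for the barrier in electronic energy above the minimum at the reactant end of the path at M06-2X/def2-TZVP//B3LYP-D3(BJ)/def2-SVP in the gas phase lies 43.0 kcal/mol under the calculated value.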